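Notes to self on this one. Start with what hangs on the reacting atoms. The ketene is `CC[C:8](C)=[C:5]=O`. Its end carbon, C8, carries an ethyl group and a methyl group and has no hydrogen. Its central carbon, C5, carries no alkyl group at all: it has C8 on one side and its own doubly bonded oxygen on the other. The ethyl and methyl groups therefore sit directly on C8 and one atom away from C5.

The partner is formaldehyde, `[CH2:1]=[O:7]`, the plainest aldehyde there is. Its carbon, C1, carries two hydrogens and is doubly bonded to O7. There is no carbon group on C1, and O7 has nothing on it besides C1.

The whole step as drawn: `CC[C:8](C)=[C:5]=O.[CH2:1]=[O:7]>>CC[C@:8]1(C)[C:5](=O)[O:7][CH2:1]1`. The new bond C8-C1 forms and the new bond C5-O7 forms; C8-C5 drops to a single bond and C1-O7 drops to a single bond.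

The product is `CC[C@@:8]1(C)[CH2:1][O:7][C:5]1=O`, a lactone with a four-membered ring. Going round that ring from the ketene's end carbon: C8, C5, O7, C1, and back to C8. C5 is now the lactone's carbonyl carbon and keeps the oxygen it had in the ketene. O7, the aldehyde's oxygen, is now the ring oxygen. C1 is a ring methylene that keeps both of its hydrogens. The ethyl and methyl groups stay on C8, which now has four different neighbours: the ethyl group, the methyl group, C5 and C1. The product is drawn with one defined configuration at C8.

A card of this reaction's class is counted over 32 reactions that we have computed ourselves, each with a path that joins its two ends; each is, as drawn, a [2+2] cycloaddition of a ketene with a carbonyl compound to a beta-lactone; all of them pair a disubstituted ketene with an aliphatic aldehyde, and vary in the second group, beside methyl, on the ketene's end carbon and in the group on the aldehyde's carbonyl carbon. The level is ωB97M-V/def2-TZVP//B3LYP-D3(BJ)/def2-SVP in the gas phase, the energies are electronic, and a barrier counts from the separated molecules. The card's median barrier is 22.8 kcal/mol, and eight of ten of its barriers lie between 16.3 kcal/mol and 26.7 kcal/mol. With each member left out in turn, the median of the others misses its barrier by 3.5 kcal/mol on the mean and comes within two kcal/mol for 25% of them. The card's estimate for this reaction, made without it, comes to 22.8 kcal/mol. The calculation gives a barrier of 23.9 kcal/mol. That lies inside the span of the card's middle eight tenths. At 1.1 kcal/mol too low, the estimate's miss is smaller than the card's mean error of 3.5 kcal/mol. At the saddle point, for C8-C1 the card's middle eight tenths run from 2.13 Å to 2.56 Å, the card's estimate is 2.35 Å, the calculated length 2.17 Å; for C5-O7 the card's middle eight tenths run from 1.66 Å to 2.14 Å, the card's estimate is 1.84 Å, the calculated length 1.98 Å. As judged by how far its bonds have changed, the saddle point is early.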